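Look first at what is drawn in `C/[CH:1]=[CH:5]/[CH2:3][O:6]/[CH:2]=[CH:7]/CO`. An oxygen, O6, links two unsaturated arms. On one side C3 is a methylene group bonded to C5, C5 is doubly bonded to C1, and C1 bears a methyl group. On the other side C2 stands next to O6 and is doubly bonded to C7, which bears a hydroxymethyl group. What has to happen to reach `C[C@H:1]([CH:5]=[CH2:3])[C@H:7](CO)[CH:2]=[O:6]`? C7-C1 forms and O6-C3 breaks. C2-O6 rises to a double bond and C3-C5 rises to a double bond, while C7-C2 drops to a single bond and C5-C1 drops to a single bond. At the transition state the reacting atoms form a ring of six atoms, a chair.

What would you say about the energies with the structures alone before you? The forecaster reasoned that substituents on the two termini would change the climb of the unsubstituted ether only moderately. It reasoned that the methyl group on C1 should lower the climb slightly, and that the hydroxymethyl group on C7 should be roughly neutral. For the reaction energy, the forecaster argued that the new carbonyl double bond should outweigh the carbon-carbon double bond given up. It thought that the lost conjugation of the enol ether and the two adjacent stereocentres of the product would temper that gain.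

Before any energy you need a convention: what follows is electronic energy at ωB97M-V/def2-TZVP on geometries from B3LYP-D3(BJ)/def2-SVP in the gas phase wherever nothing else is named, with each barrier counted from the reactant at its lowest located minimum. The saddle point then stands at a barrier of 34.2 kcal/mol in electronic energy above the reactant at its lowest located minimum at ωB97M-V/def2-TZVP//B3LYP-D3(BJ)/def2-SVP in the gas phase. On that height, the blind forecast of 28.0 kcal/mol for the barrier in electronic energy above the reactant at its lowest located minimum at ωB97M-V/def2-TZVP//B3LYP-D3(BJ)/def2-SVP in the gas phase came out 6.2 kcal/mol too low. The blind forecast of -17.0 kcal/mol for the reaction energy in electronic energy between the separate, relaxed molecules of the two sides at ωB97M-V/def2-TZVP//B3LYP-D3(BJ)/def2-SVP in the gas phase came out 0.3 kcal/mol too low, which counts as a hit.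

Now change the kind of energy, going from each kind to the next. Zero-point energy is the vibrational energy that a molecule keeps even in its lowest vibrational state. With it included you obtain a barrier of 32.5 kcal/mol in electronic energy with zero-point energy above the reactant at its lowest located minimum at ωB97M-V/def2-TZVP//B3LYP-D3(BJ)/def2-SVP in the gas phase. The thermal terms bring you to a barrier of 32.1 kcal/mol in enthalpy above the reactant at its lowest located minimum at ωB97M-V/def2-TZVP//B3LYP-D3(BJ)/def2-SVP in the gas phase. Next in line stands a barrier of 33.6 kcal/mol in free energy (harmonic, 1 atm) above the reactant at its lowest located minimum at ωB97M-V/def2-TZVP//B3LYP-D3(BJ)/def2-SVP in the gas phase. With the other treatment of the low modes and the other standard state, the same saddle point is quoted as a barrier of 33.3 kcal/mol in free energy (low modes after Grimme, 1 M) above the reactant at its lowest located minimum at ωB97M-V/def2-TZVP//B3LYP-D3(BJ)/def2-SVP in the gas phase.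

What do other levels make of the same geometries? Here, keeping the structures of the saddle point and of the minima on both sides as B3LYP-D3(BJ)/def2-SVP gave them, the barrier in electronic energy above the reactant at its lowest located minimum in the gas phase is 27.9 kcal/mol at B3LYP-D3(BJ)/def2-SVP, 26.7 kcal/mol at B3LYP-D3(BJ)/6-31G(d), 27.5 kcal/mol at B3LYP-D3(BJ)/def2-TZVP, 31.1 kcal/mol at PBE0-D3(BJ)/def2-TZVP and 34.2 kcal/mol at ωB97M-V/def2-TZVP. Measured against the level of the geometry, set against B3LYP-D3(BJ)/def2-SVP, PBE0-D3(BJ)/def2-TZVP//B3LYP-D3(BJ)/def2-SVP raises the barrier, counted from the reactant at its lowest located minimum, by 3.2 kcal/mol, both in electronic energy in the gas phase. Solvent models come at the end of the tour. For acetonitrile, going from the gas phase to a conductor-like polarizable continuum model of acetonitrile at B3LYP-D3(BJ)/def2-SVP, in electronic energy, lowers the barrier, counted from the reactant at its lowest located minimum, by 1.6 kcal/mol. And for toluene, going from the gas phase to the SMD (solvation model based on density) continuum model of toluene at B3LYP-D3(BJ)/def2-SVP, in electronic energy, moves the barrier, counted from the reactant at its lowest located minimum, by 0.2 kcal/mol, which counts as about the same.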